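In the reaction `C/[CH:9]=[S+:5]/[O-:2].FC(F)(F)[C:7]#[CH:4]>>C[C@H:9]1[S:5][O:2][CH:4]=[C:7]1C(F)(F)F`, a methyl group and a hydrogen sit on C9, the carbon end of the sulfine, and S5 links C9 to the terminal oxygen O2; on the alkyne, C7 bears the trifluoromethyl group and C4 bears a hydrogen. The step drawn here, read from left to right, is a 1,3-dipolar cycloaddition of a sulfine (a thiocarbonyl oxide) to an alkyne. This sulfine has two forms, and this step starts from the one with the larger group on carbon across from the oxygen; its barrier and reaction energy count from that form alone. The sulfine is drawn with a formal positive charge on S5 and a formal negative charge on O2, and the product is drawn with no formal charges. Two bonds form: C9-C7 joins the sulfine carbon to the alkyne carbon that bears the trifluoromethyl group, and O2-C4 joins the oxygen to the alkyne carbon that bears the hydrogen. C9-S5 drops to a single bond, and C7-C4, a triple bond in the alkyne, is a double bond in the product. The product is a five-membered ring made up of C9, S5, O2, C4 and C7. In that ring, C9 is drawn as a stereocentre. Every barrier here is an electronic energy at B3LYP-D3(BJ)/def2-SVP; barriers are heights above the separated molecules; the structures are the gas-phase ones throughout, and a solvent model is laid on them in single-point calculations. For this step a barrier of 5.8 kcal/mol in the gas phase stands beside one of 7.6 kcal/mol in a conductor-like polarizable continuum model of toluene; that makes a shift of +1.8 kcal/mol. Across the 695 steps counted in this class, the median shift of the barrier is +1.7 kcal/mol; eight of ten lie between +0.9 kcal/mol and +2.3 kcal/mol; this step, itself counted, lies within that span. Where a further step of this class comes in, add 1.7 kcal/mol to its barrier in the gas phase to estimate the one in the conductor-like model of toluene; the margin that goes with the estimate is 0.8 kcal/mol (so far does the span reach from its median); no error of a continuum model is in that margin, only the spread of the shift. Worked through for this step, 5.8 kcal/mol plus 1.7 kcal/mol equals 7.5 kcal/mol; computed in the conductor-like model of toluene, the barrier is 7.6 kcal/mol, so that 0.1 kcal/mol lies between the two, inside the margin; the barrier in the gas phase, left as it is, lies 1.8 kcal/mol from the value computed in the conductor-like model of toluene. The def2-SVP basis is too small for the bonds of oxidised sulfur. With the geometries unchanged, a better level, ωB97M-V/def2-TZVP, gives this step a gas-phase barrier of 16.3 kcal/mol.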